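How close can someone come to the barrier and the transition state of this boron step from the drawing alone?

Let us begin with what the forecaster could see and what it could not. It had the structures, the bonds that change, the level of theory, the medium and the question; it had no number from the calculation. You can stand in its place with the same drawing: `Cl[C:4]1=[CH:3][C@H:7]([B:8]2OCCO2)[CH:1]=[CH:5]1>>Cl[C:4]1=[CH:5][C@@H:1]([B:8]2OCCO2)[CH:7]=[CH:3]1`. On the left, B8 sits on C7, a ring carbon that also carries a hydrogen. The ring has five carbons, C7, C3, C4, C5 and C1, with the chlorine on C4. B8 also carries two oxygens, and these close a five-membered ring through two further carbons. On the right, B8 sits on C1, the neighbour of C7, and C7 carries a hydrogen and no boron. So B8-C1 forms and B8-C7 breaks. In the drawing, C7-C3 rises to a double bond and C5-C4 rises to a double bond, while C1-C5 drops to a single bond and C4-C3 drops to a single bond.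

The step drawn here, read from left to right, is a [1,5]-sigmatropic shift of a boryl group around a cyclopentadiene ring.

The two sides of this step are mirror images of one molecule, which a drawing without stereo marks does not show: the step is degenerate.

Now follow the reasoning made from the drawing. The forecaster reasoned that boron would be briefly bridged between C7 and C1. It pictured the empty orbital on boron overlapping the pi system of the ring. It inferred that the two ends would be essentially equal in energy. It concluded that the transition state should be central, with equal distances from boron to the two carbons.

The height of the barrier was a separate question. The forecaster argued that the barrier would depend on how well boron could accept electron density from the diene while the old bond stretched. It reasoned that the oxygen lone pairs would partly fill the vacant orbital on boron. A boron with two alkoxy groups should then be a weaker acceptor than one with two alkyl groups, and that should raise the barrier. The forecaster expected the step to remain accessible all the same. It judged that the chlorine on C4 would have a small influence on the barrier. For the lengths, it expected both boron-carbon bonds to be stretched beyond a normal single bond yet still interacting.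

Now we can turn to the calculation. It locates a saddle point with a single imaginary frequency of 403i cm-1. The path runs in one stage. Of the stretching of the two forming and breaking bonds in the imaginary mode, B8-C1 makes up 52%, and of the stretching of the two forming and breaking bonds in the imaginary mode, B8-C7 makes up 48%.

Take the leaving bond. The optimised reactant has B8-C7 measuring 1.58 Å at the reactant end of the path. The saddle point has B8-C7 measuring 1.77 Å at the transition state. The forecast of 2.10 Å for B8-C7 came out 0.33 Å too long.

Then look at the other side of the ring edge. The optimised product has B8-C1 measuring 1.58 Å at the product end of the path. The saddle point has B8-C1 measuring 1.78 Å at the transition state. The forecast of 2.10 Å for B8-C1 came out 0.32 Å too long. B8-C1 at the transition state, 1.78 Å, and B8-C7, 1.77 Å, are about the same.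

Electrons are the next thing to follow, and here charges are IAO charges and bond orders are Wiberg bond orders in the IAO basis, at B3LYP-D3(BJ)/def2-SVP. Begin with boron: the reactant has 0.50 e on B8 at the reactant end of the path, and the saddle point has 0.50 e on B8 at the transition state. At the old carbon, the reactant has -0.25 e on C7 at the reactant end of the path, and the saddle point has -0.20 e on C7 at the transition state. At the new carbon, the reactant has -0.13 e on C1 at the reactant end of the path, and the saddle point has -0.20 e on C1 at the transition state.

The bonds themselves come next. Around boron the saddle point shows a bond order of 0.50 for B8-C1 and a bond order of 0.52 for B8-C7. Inside the ring it shows a bond order of 1.29 for C7-C3 and a bond order of 1.30 for C1-C5. Across the far side of the ring it shows a bond order of 1.41 for C5-C4 and a bond order of 1.42 for C4-C3.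

How far have the bonds come? B8-C1 has covered 53% of the way to its product bond order, and B8-C7 has covered 45% of the way to its product bond order. The two forming and breaking bonds have made 49% of their change in bond order on average. The calculation also yields a synchronicity of 0.91 at the transition state. The blind forecast that the transition state would be central holds: the saddle point is central.

That leaves the energies. Unless something else is named, barriers are counted from the minimum at the reactant end of the path and given in electronic energy, in the gas phase, at ωB97M-V/def2-TZVP//B3LYP-D3(BJ)/def2-SVP. The two ends stand at a reaction energy of 0.0 kcal/mol between the minima at the two ends of the path, in electronic energy at ωB97M-V/def2-TZVP//B3LYP-D3(BJ)/def2-SVP in the gas phase. A surrounding continuum is one thing to try on the climb. Going from the gas phase to the SMD (solvation model based on density) continuum model of acetonitrile at B3LYP-D3(BJ)/def2-SVP, in electronic energy, moves the barrier, counted from the reactant at its lowest located minimum, by 0.0 kcal/mol: the two values count as about the same. Going from the gas phase to the SMD (solvation model based on density) continuum model of toluene at B3LYP-D3(BJ)/def2-SVP, in electronic energy, moves the barrier, counted from the reactant at its lowest located minimum, by 0.0 kcal/mol: the two values count as about the same.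

Now for the height itself: one set of structures, the saddle point and the minima on both sides as optimised at B3LYP-D3(BJ)/def2-SVP, gives a barrier in electronic energy above the minimum at the reactant end of the path in the gas phase of 13.9 kcal/mol at B3LYP-D3(BJ)/def2-SVP, 14.5 kcal/mol at B3LYP-D3(BJ)/6-31G(d), 10.7 kcal/mol at PBE0-D3(BJ)/def2-SVP, 12.0 kcal/mol at PBE0-D3(BJ)/def2-TZVP and 14.2 kcal/mol at ωB97M-V/def2-TZVP. The blind forecast of 21.0 kcal/mol for the barrier in electronic energy above the minimum at the reactant end of the path at ωB97M-V/def2-TZVP//B3LYP-D3(BJ)/def2-SVP in the gas phase came out 6.8 kcal/mol too high.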